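Start with what is drawn. The benzyl member is `[CH2:8]=[CH:1][CH2:7][O:3][S@@:5](=O)Cc1ccccc1` and the 4-(methoxycarbonyl)phenyl member is `[CH2:8]=[CH:1][CH2:7][O:3][S@:5](=O)c1ccc(C(=O)OC)cc1`. In both, S5 carries a double-bonded oxygen, the single-bonded O3 and one carbon group. O3 is joined to the allyl chain at C7; C7 is joined to C1, and C1 is double-bonded to the end carbon C8. The step, drawn for the benzyl member, is `O=[S@@:5](Cc1ccccc1)[O:3][CH2:7][CH:1]=[CH2:8]>>O=[S@:5](Cc1ccccc1)([CH2:8][CH:1]=[CH2:7])=[O:3]`. C8-S5 forms and C7-O3 breaks, while C1-C7 rises to a double bond and C8-C1 drops to a single bond. O3 stays on S5 as a second double-bonded oxygen. S5, O3, C7, C1 and C8 make up the ring of five atoms at the transition state.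

The one change sits on S5, an atom that gains a bond. In the benzyl member a methylene carbon stands between S5 and the phenyl ring. In the other member a ring carbon is bonded straight to S5, and the ester group stands para to it on that ring.

The forecaster reasoned that the allyl fragment would carry some positive character and that the sulfinyl fragment would carry negative character. A group that pulls density from sulfur should hold that negative character and should lower the barrier. The forecaster judged that the aryl ring with its ester would do this well. The benzyl group was thought to act as a weakly donating alkyl group. The forecaster expected the 4-(methoxycarbonyl)phenyl member to have the lower barrier and guessed a definite size for the gap.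

What follows is electronic energy at ωB97M-V/def2-TZVP on geometries from B3LYP-D3(BJ)/def2-SVP in the gas phase wherever nothing else is named, with each barrier counted from the reactant at its lowest located minimum. Concerning the order of the two members, the blind forecast that the 4-(methoxycarbonyl)phenyl member would have the lower barrier does not hold: the barrier in electronic energy above the reactant at its lowest located minimum at ωB97M-V/def2-TZVP//B3LYP-D3(BJ)/def2-SVP in the gas phase for the benzyl member, 34.7 kcal/mol, is lower than that for the 4-(methoxycarbonyl)phenyl member, 36.2 kcal/mol. On the size of the difference, the blind forecast of 2.0 kcal/mol for the gap by which the 4-(methoxycarbonyl)phenyl member would lie below the other, both barriers taken in electronic energy above the reactant at its lowest located minimum at ωB97M-V/def2-TZVP//B3LYP-D3(BJ)/def2-SVP in the gas phase, came out 3.5 kcal/mol too large. Stated from one member to the other, the barrier in electronic energy above the reactant at its lowest located minimum at ωB97M-V/def2-TZVP//B3LYP-D3(BJ)/def2-SVP in the gas phase of the benzyl member lies 1.5 kcal/mol below that of the 4-(methoxycarbonyl)phenyl member.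

Now to the transition states themselves. The group stands on S5. The bond to ask about next is C8-S5, the new bond at that atom, and then C7-O3 on the oxygen side. By bond order is meant the Wiberg bond order in the IAO basis, by charge the IAO charge, at B3LYP-D3(BJ)/def2-SVP. At the transition state of the benzyl member, C8-S5 is less advanced than C7-O3. Turning to the 4-(methoxycarbonyl)phenyl member, at the transition state of the 4-(methoxycarbonyl)phenyl member, C8-S5 is less advanced than C7-O3. Looking across the reacting atoms, the two members are about the same in the mean share of their change in bond order that the two forming and breaking bonds have made, the charge on C8, the charge on C7 and the charge on O3, all at the transition state. S5 itself carries the changed group, and here the charge on S5 at the transition state of the benzyl member, 1.41 e, is more negative than that at the transition state of the 4-(methoxycarbonyl)phenyl member, 1.45 e. How evenly the two bonds change is the next question, and the synchronicity at the transition state of the 4-(methoxycarbonyl)phenyl member, 0.68, is larger than that at the transition state of the benzyl member, 0.62. Along the path, the transition state is central in both members.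

At the end of the step stand the two products, `C=CCS(=O)(=O)Cc1ccccc1` and `C=CCS(=O)(=O)c1ccc(C(=O)OC)cc1`, and the reaction energy in electronic energy between the separate, relaxed molecules of the two sides at ωB97M-V/def2-TZVP//B3LYP-D3(BJ)/def2-SVP in the gas phase for the 4-(methoxycarbonyl)phenyl member, -11.7 kcal/mol, and that for the benzyl member, -12.5 kcal/mol, are about the same. For the method that supplied the geometries, the barrier in electronic energy above the reactant at its lowest located minimum at B3LYP-D3(BJ)/def2-SVP in the gas phase for the 4-(methoxycarbonyl)phenyl member, 35.0 kcal/mol, and that for the benzyl member, 34.2 kcal/mol, are about the same.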